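What sits on the reacting atoms of `O=c1o[cH:8][c:3](C(F)(F)F)[cH:9][cH:6]1.CS[C:7]#[C:4]C>>CS[C:7]1=[C:4](C)[C@H:8]2OC(=O)[C@@H:6]1[CH:9]=[C:3]2C(F)(F)F`? In the ring of the first molecule, C6 stands next to the carbonyl carbon and C8 next to the ring oxygen. C3, between C8 and C9, carries the trifluoromethyl group. In the second molecule, C7 carries the sulfur of the methylthio group and C4 carries a methyl group. Two bonds form, C6-C7 and C8-C4. In the product, C7 and C4 bridge C6 and C8.

The step drawn here, read from left to right, is a Diels-Alder reaction of a 2-pyrone with an alkyne.

What would one expect from these structures? One would expect a ring short of electron density and a triple bond fed by the sulfur lone pair. The forecaster reasoned that C7 would pair well with C6, and that this match would ease the step a little. The forecaster thought the stiff triple bond and the methyl group on C4 would work against the step, and that the ring would have to give up its conjugation. The forecaster reasoned that the new sigma bonds should release energy, and that the lost conjugation and the bridged ring would eat into that gain.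

How high is the climb? For all that comes now, barriers are counted from the separated molecules; unless something else is named they are given in electronic energy, in the gas phase, at ωB97M-V/def2-TZVP//B3LYP-D3(BJ)/def2-SVP. The calculation finds a 21.2 kcal/mol barrier in electronic energy above the separated molecules at ωB97M-V/def2-TZVP//B3LYP-D3(BJ)/def2-SVP in the gas phase. On this climb, the blind forecast of 27.0 kcal/mol for the barrier in electronic energy above the separated molecules at ωB97M-V/def2-TZVP//B3LYP-D3(BJ)/def2-SVP in the gas phase lies 5.8 kcal/mol over the calculated value.

Where else can the count begin? The two partners form a complex, and the climb from there is a 26.7 kcal/mol barrier in electronic energy above the complex of the two partners at ωB97M-V/def2-TZVP//B3LYP-D3(BJ)/def2-SVP in the gas phase. Now the same two zeros on the level that shaped the geometries. Counted from the complex of the two partners the barrier in electronic energy at B3LYP-D3(BJ)/def2-SVP in the gas phase is 8.5 kcal/mol higher than counted from the separated molecules. One caution: in a basis of this size each partner borrows the other's basis functions once the two are close, which lowers the complex and the transition state by a few kcal/mol against the separated molecules (basis-set superposition).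

What do other levels make of the same geometries? The barrier in electronic energy above the separated molecules in the gas phase, always with the saddle point and the minima on both sides as optimised at B3LYP-D3(BJ)/def2-SVP, comes to 12.5 kcal/mol at B3LYP-D3(BJ)/def2-SVP, 22.9 kcal/mol at B3LYP/6-31G(d), 11.7 kcal/mol at B3LYP-D3(BJ)/6-31G(d), 13.8 kcal/mol at PBE0-D3(BJ)/def2-TZVP and 21.2 kcal/mol at ωB97M-V/def2-TZVP. Taken one at a time, going from B3LYP-D3(BJ)/def2-SVP to B3LYP/6-31G(d)//B3LYP-D3(BJ)/def2-SVP, in electronic energy in the gas phase, raises the barrier, counted from the separated molecules, by 10.4 kcal/mol. Next, going from B3LYP-D3(BJ)/def2-SVP to B3LYP-D3(BJ)/6-31G(d)//B3LYP-D3(BJ)/def2-SVP, in electronic energy in the gas phase, moves the barrier, counted from the separated molecules, by 0.8 kcal/mol, which counts as about the same. Finally, going from B3LYP-D3(BJ)/def2-SVP to PBE0-D3(BJ)/def2-TZVP//B3LYP-D3(BJ)/def2-SVP, in electronic energy in the gas phase, raises the barrier, counted from the separated molecules, by 1.3 kcal/mol.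

Where does the step lead? The path ends with a reaction energy of -35.1 kcal/mol in electronic energy between the minima at the two ends of the path at ωB97M-V/def2-TZVP//B3LYP-D3(BJ)/def2-SVP in the gas phase. The same path shows a reaction energy of -30.6 kcal/mol in electronic energy between the minima at the two ends of the path at B3LYP-D3(BJ)/def2-SVP in the gas phase. The two sides have a reaction energy of -40.6 kcal/mol in electronic energy between the separate, relaxed molecules of the two sides at ωB97M-V/def2-TZVP//B3LYP-D3(BJ)/def2-SVP in the gas phase. The blind forecast of -18.0 kcal/mol for the reaction energy in electronic energy between the separate, relaxed molecules of the two sides at ωB97M-V/def2-TZVP//B3LYP-D3(BJ)/def2-SVP in the gas phase lies 22.6 kcal/mol over the calculated value.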